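`N[C:9](C1C[CH2:3][C:6](O)([OH:8])C1)=[O:2]`

Let us begin with the bonds. Two bonds have to be made: C3-C9 forms and O2-H8 forms. Two bonds have to go: C6-C3 breaks and O8-H8 breaks. You can read all of this off the labelled reaction, `N[C:9](C1C[CH2:3][C:6](O)([OH:8])C1)=[O:2]>>N[C:9]1([OH:2])C(C[C:6](O)=[O:8])C[CH2:3]1`.

What do you have in hand at the start? The reactant `N[C:9](=[O:2])C1C[CH2:3][C:6](O)([OH:8])C1` is a five-membered carbon ring. C6 carries two hydroxyl groups, and another ring carbon carries the amide group, whose carbonyl carbon is C9 and whose oxygen is O2. What do you have at the end? The product `N[C:9]1([OH:2])[CH2:3]CC1C[C:6](=[O:8])O` holds a four-membered carbon ring that contains C9 and C3, and C6 has become the carbon of a carboxylic acid group outside that ring. Along the way C6-O8 rises to a double bond and C9-O2 drops to a single bond. Now follow the atoms round: H8, O2, C9, C3, C6, O8, and back to H8. At the saddle point the reacting atoms form a ring of six atoms.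

Where was that saddle point located? Its geometry, like those of the minima on both sides, was optimised at B3LYP-D3(BJ)/def2-SVP in the gas phase. Every other level named below is a single point on those geometries.

Two questions are open. How high is the barrier of this step? And how does the number differ from one level to the next?

You need a convention before any number: unless something else is named, an energy here is an electronic energy at B3LYP-D3(BJ)/def2-SVP in the gas phase, and a barrier is counted from the minimum at the reactant end of the path. For the barrier at the geometry's own level the calculation gives a 65.9 kcal/mol barrier in electronic energy above the minimum at the reactant end of the path at B3LYP-D3(BJ)/def2-SVP in the gas phase. What does the dispersion term do here? The computed reply is that at B3LYP-D3(BJ)/def2-SVP, in electronic energy, the D3(BJ) dispersion term lowers the barrier, counted from the minimum at the reactant end of the path, by 1.6 kcal/mol. With that term left out, you have a 67.5 kcal/mol barrier in electronic energy above the minimum at the reactant end of the path at B3LYP/def2-SVP//B3LYP-D3(BJ)/def2-SVP in the gas phase.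

Turn now to the two remaining levels. The next level yields a 73.5 kcal/mol barrier in electronic energy above the minimum at the reactant end of the path at M06-2X/def2-TZVP//B3LYP-D3(BJ)/def2-SVP in the gas phase. As for the shift, going from B3LYP-D3(BJ)/def2-SVP to M06-2X/def2-TZVP//B3LYP-D3(BJ)/def2-SVP, in electronic energy in the gas phase, raises the barrier, counted from the minimum at the reactant end of the path, by 7.6 kcal/mol. The last level in the series returns a 73.4 kcal/mol barrier in electronic energy above the minimum at the reactant end of the path at ωB97M-V/def2-TZVP//B3LYP-D3(BJ)/def2-SVP in the gas phase. And its shift? Going from B3LYP-D3(BJ)/def2-SVP to ωB97M-V/def2-TZVP//B3LYP-D3(BJ)/def2-SVP, in electronic energy in the gas phase, raises the barrier, counted from the minimum at the reactant end of the path, by 7.5 kcal/mol.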